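In the reaction as drawn, `C[CH2:4][C:8](N)=[CH2:5].[NH:9]=[CH2:3]>>C/[CH:4]=[C:8](/N)[CH2:5][CH2:3][NH2:9]`, C8 bears an amino group and C4 a methyl group, whereas the methylene end C5 and the imine carbon C3 carry hydrogens alone, and N9 carries one hydrogen. The bonds that change in this step: a carbon-carbon bond forms, a hydrogen-nitrogen bond forms, a carbon-hydrogen bond breaks, a carbon-carbon single bond becomes a double bond, a carbon-carbon double bond becomes a single bond and a carbon-nitrogen double bond becomes a single bond; the members of its class, steps that start from two molecules, drawn from a public data set and recomputed here, share this pattern. The class takes in which changing bonds share an atom and leaves out all else in a structure; in size the members go up to 10 non-hydrogen atoms. The molecule `[CH2:5]=[C:8](N)[CH2:4]C` is an enamine: C5 and C8 share its double bond, and C4, also bonded to C8, holds H4 as one of its two hydrogens. The molecule `[CH2:3]=[NH:9]` is methanimine, whose double bond joins C3 to N9. Two new bonds tie the molecules to one another and to H4: C5-C3 forms between the methylene end of the enamine and the imine carbon, and N9-H4 forms at the imine nitrogen. C4-H4 breaks, which takes H4 from carbon to nitrogen. C5-C8 drops to a single bond, C8-C4 rises to a double bond, and C3-N9 drops to a single bond. At the saddle point the reacting atoms form a ring of six atoms: C5, C3, N9, H4, C4 and C8. The product `C/[CH:4]=[C:8](/N)[CH2:5][CH2:3][NH2:9]` is an open chain in which C4 now bears the methyl group and one hydrogen, C5 and C3 two hydrogens each, and N9 two hydrogens, a new primary amino group at the end of the chain. In this class two molecules meet at the saddle point; its barriers here are measured from the separated molecules, at B3LYP-D3(BJ)/def2-SVP, on that level's own geometries and harmonic frequencies, each gas ideal at 1 atm, 298.15 K. Zero-point energy, thermal enthalpy and entropy all change on the way up; the first two changes, and minus the temperature times the third, make the electronic barrier a free energy of activation. The electronic barrier of this step, 17.8 kcal/mol, becomes 29.3 kcal/mol in free energy: the correction amounts to +11.5 kcal/mol. +12.9 kcal/mol is the entropy term by itself: where two molecules moved and turned freely, one unit does so at the saddle point, and the rest has become vibration. The class is counted over 34 steps: their median correction is +11.7 kcal/mol, and four in five of them fall between +10.7 kcal/mol and +12.2 kcal/mol; the step told here lies inside that range. The rule to carry over: electronic barrier plus 11.7 kcal/mol gives the barrier in free energy, within 1.0 kcal/mol for at least four in five counted steps. The rule's answer for this step is 29.5 kcal/mol, the calculated barrier 29.3 kcal/mol; they part by 0.2 kcal/mol: inside the margin. With the geometries unchanged, a better level, ωB97M-V/def2-TZVP, gives this step an electronic barrier of 26.3 kcal/mol.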